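As drawn, the two substrates `C=[C:9](C)[O:8][NH:4]CC` and `C=[C:9](C)[O:8][NH:4]C` carry the same propenyl unit on O8 and the same N4-O8 link. Within that unit C9 bears a methyl group and a terminal methylene. The one position that varies is the alkyl group on N4, ethyl in one member and methyl in the other. N4 is itself a reacting atom. In the step written as `C=[C:9](C)[O:8][NH:4]CC>>C=[C:9](C)[N@@H+:4](CC)[O-:8]`, N4-C9 forms and C9-O8 breaks, and the three reacting atoms make up a ring of three at the transition state. In the product as drawn, N4 has a formal positive charge and O8 a formal negative one.

From the structures alone, the forecaster reasoned that the alkyl group would act through two channels. Ethyl was thought to donate slightly better toward a nitrogen that should turn cationic, which should take a little off the climb. The forecaster argued that the added carbon would also press on the migrating group, which should add a little. The forecaster judged that both effects would be small and opposed, so the two barriers were expected to come out about equal.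

As to how the energies are counted, barriers are counted from the minimum at the reactant end of the path; unless something else is named they are given in electronic energy, in the gas phase, at ωB97M-V/def2-TZVP//B3LYP-D3(BJ)/def2-SVP. For the effect of the exchange, the calculation gives that the barrier in electronic energy above the minimum at the reactant end of the path at ωB97M-V/def2-TZVP//B3LYP-D3(BJ)/def2-SVP in the gas phase of the ethyl member and that of the methyl member lie 0.1 kcal/mol apart, which counts as about the same. On the two barriers: the blind forecast that the two barriers would come out about the same holds: the barrier in electronic energy above the minimum at the reactant end of the path at ωB97M-V/def2-TZVP//B3LYP-D3(BJ)/def2-SVP in the gas phase for the methyl member, 52.5 kcal/mol, and that for the ethyl member, 52.6 kcal/mol, are about the same.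

The next question is what each transition state looks like, and here by bond order is meant the Wiberg bond order in the IAO basis, by charge the IAO charge, at B3LYP-D3(BJ)/def2-SVP. The varied group stands on N4. The bond to ask about is therefore N4-C9, and then its counterpart. According to the calculation, at the transition state of the ethyl member, N4-C9 is further along than C9-O8, and at the transition state of the methyl member, C9-O8 is less advanced than N4-C9. On the position along the path, the transition state is late in both members. Set side by side, the two members are about the same in the N4-C9 distance, the C9-O8 distance, the charge on N4, the charge on C9 and the charge on O8, all at the transition state.

What remains is where the step ends, and the calculation finds that the reaction energy in electronic energy between the minima at the two ends of the path at ωB97M-V/def2-TZVP//B3LYP-D3(BJ)/def2-SVP in the gas phase for the ethyl member, 17.5 kcal/mol, is lower than that for the methyl member, 19.5 kcal/mol.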